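The structure under study is `[cH:3]1cccc2c(C3CC3)c[cH:10][c:4]([c:1]12)-[n:6]1[c:2]2c(n[c:9]1[S:5]CC(O)=O)ccc[n:8]2`. At one end stands a carboxylic acid, whose methylene carbon leads to S5, and S5 is bonded to C9 of an imidazole ring fused to a pyridine ring that contains N8. From C9 the path continues to N6, the ring nitrogen that carries the aryl group. That group is a naphthalene joined through C4, and the ring holding C4 also bears a cyclopropyl group opposite C4. The moving part is therefore the N6-C4 bond, which links the fused bicycle to the naphthalene. The motion is a turn around the bond linking two aromatic rings, by way of the flat form. Next to the axis, C2 belongs to a fused ring, C9 bears a sulfur substituent, C10 bears a hydrogen and C1 belongs to a fused ring. At the top C9 faces C10 and C2 faces C1. Coordinates and energies were obtained with OrbMol v2, a neural network potential.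

The forecaster, given only the drawing and the motion, placed the ring systems almost perpendicular at the start, reasoning that both sides of the N6-C4 bond were crowded: C9 carried the large S5 with its acid chain, C2 held N8 near the aryl group, and the peri hydrogen H3 beside C1 projected towards the other ring. Conjugation across the bond looked too weak to compete with these contacts, and a mild attraction between H3 and N8, or sulfur contacts with the aryl face, seemed able to pull the angle a little short of square. In the flat form it judged the pairing favourable, with S5 meeting only H10 and the bare lone pair of N8 meeting H3, whereas sulfur against the peri hydrogen would have been far worse. N8 had no hydrogen of its own, so it took that contact as much softer than a carbon-hydrogen clash, perhaps even slightly attractive, although still too short. The outward splay of substituents on the imidazole ring also seemed to ease the strain. Even so, it reasoned that S5 against H10 demanded real bending of bond angles, out-of-plane distortion and a shift of the chain on sulfur. With both sides loaded at once, it settled on a substantial barrier, moderate for a hindered biaryl-type axis.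

The potential aims to copy ωB97M-V/def2-TZVPD. The geometry of the passage comes first. At the top the twist of one ring against the other comes to 6°; it is about 75° at the outset and about 75° at the finish. On the twist at the start the forecaster named 80°, which is about 5° too wide. The torsion angle C9-N6-C4-C1 is 170° at the top. On the edge where C9 faces C10, the closest contact at the top is S5···H10 at 2.16 Å. On the edge where C2 faces C1, the closest contact at the top is N8···H3 at 2.09 Å. Further readings concern the atoms at the axis itself. The angle N6-C4-C1 goes from 119° at the outset to 126° at the top and to 119° at the finish. N6-C4 is 1.43 Å at the outset, 1.45 Å at the top and 1.43 Å at the finish. The energies complete the account. Gas-phase electronic energy is meant, measured from the starting minimum. The turn passes through a saddle point 27.6 kcal/mol above the start. The path started from one initial conformer. The guess of 17.0 kcal/mol for the barrier proved 10.6 kcal/mol too low. The end minus the start comes to 0.6 kcal/mol, and the two count as level. Only this passage was computed, not the one that brings C9 past C1.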